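The two bonds on our whiteboard today stand in `CCC/[C:1](=[CH:7]/[N-:10][N+:9]#[C:6]C)[CH3:4]>>CCC[C:1](/[CH:7]=[N:10]\[N:9]=[CH:6]\C)=[CH2:4]`: H4-C6 forms and H4-C4 breaks. H4 starts on C4, a methyl carbon on C1, and ends on C6, at the other end of the chain C1, C7, N10, N9, C6. We read the rest off the two sides. C4-C1 rises to a double bond, C1-C7 drops to a single bond, and C7-N10 rises to a double bond. N9-C6 is drawn triple on the left and double on the right, and the formal charges on N9 and N10 are gone from the product.

As drawn, from left to right, this step is a [1,6] shift of hydrogen from a methyl group, cis to the dipole on the far carbon of the vinyl group, to the nitrile carbon of an N-vinyl nitrile imine, giving an azine. This shift is one of two rival steps of this nitrile imine, and this calculation does not show it to beat the other, ring closure to a 4H-pyrazole.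

How high does the calculation place this saddle point, and how much does that number differ from one level to another? What does the reaction energy come to at each level? We locate the saddle point and the minima on both sides at B3LYP-D3(BJ)/def2-SVP, and each further level is a single point on those structures. Before any energy goes on the board, we write down the setting, unless another is named: electronic energy, B3LYP-D3(BJ)/def2-SVP, the gas phase, with a barrier measured from the reactant at its lowest located minimum.

With the level of the geometry, the step faces a 25.0 kcal/mol barrier above the reactant at its lowest located minimum, in electronic energy at B3LYP-D3(BJ)/def2-SVP in the gas phase. For the whole step we have a -19.0 kcal/mol reaction energy between the reactant and the product, each at its lowest located minimum, in electronic energy at B3LYP-D3(BJ)/def2-SVP in the gas phase.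

Now we hold the functional of the optimisation fixed and change the basis set. Our next single point carries a 23.9 kcal/mol barrier above the reactant at its lowest located minimum, in electronic energy at B3LYP-D3(BJ)/6-31G(d)//B3LYP-D3(BJ)/def2-SVP in the gas phase. Beside it we write a -21.7 kcal/mol reaction energy between the reactant and the product, each at its lowest located minimum, in electronic energy at B3LYP-D3(BJ)/6-31G(d)//B3LYP-D3(BJ)/def2-SVP in the gas phase. What is the shift against the geometry's own level? Going from B3LYP-D3(BJ)/def2-SVP to B3LYP-D3(BJ)/6-31G(d)//B3LYP-D3(BJ)/def2-SVP, in electronic energy in the gas phase, lowers the barrier, counted from the reactant at its lowest located minimum, by 1.1 kcal/mol.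

We try another basis set with that functional. The board now has a 25.7 kcal/mol barrier above the reactant at its lowest located minimum, in electronic energy at B3LYP-D3(BJ)/def2-TZVP//B3LYP-D3(BJ)/def2-SVP in the gas phase. The same single point brings a -20.4 kcal/mol reaction energy between the reactant and the product, each at its lowest located minimum, in electronic energy at B3LYP-D3(BJ)/def2-TZVP//B3LYP-D3(BJ)/def2-SVP in the gas phase. And the shift here? Going from B3LYP-D3(BJ)/def2-SVP to B3LYP-D3(BJ)/def2-TZVP//B3LYP-D3(BJ)/def2-SVP, in electronic energy in the gas phase, moves the barrier, counted from the reactant at its lowest located minimum, by 0.7 kcal/mol: the two values count as about the same.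

Next we change the functional and keep the basis set of the optimisation. This single point has a 24.2 kcal/mol barrier above the reactant at its lowest located minimum, in electronic energy at PBE0-D3(BJ)/def2-SVP//B3LYP-D3(BJ)/def2-SVP in the gas phase. For the whole step it has a -17.7 kcal/mol reaction energy between the reactant and the product, each at its lowest located minimum, in electronic energy at PBE0-D3(BJ)/def2-SVP//B3LYP-D3(BJ)/def2-SVP in the gas phase. We ask for the shift again. Going from B3LYP-D3(BJ)/def2-SVP to PBE0-D3(BJ)/def2-SVP//B3LYP-D3(BJ)/def2-SVP, in electronic energy in the gas phase, moves the barrier, counted from the reactant at its lowest located minimum, by 0.8 kcal/mol: the two values count as about the same.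

One more functional remains, and it comes with two basis sets. We begin with a 26.6 kcal/mol barrier above the reactant at its lowest located minimum, in electronic energy at M06-2X/6-31G(d)//B3LYP-D3(BJ)/def2-SVP in the gas phase. Its partner on the board is a -22.8 kcal/mol reaction energy between the reactant and the product, each at its lowest located minimum, in electronic energy at M06-2X/6-31G(d)//B3LYP-D3(BJ)/def2-SVP in the gas phase. How large is this shift? Going from B3LYP-D3(BJ)/def2-SVP to M06-2X/6-31G(d)//B3LYP-D3(BJ)/def2-SVP, in electronic energy in the gas phase, raises the barrier, counted from the reactant at its lowest located minimum, by 1.6 kcal/mol.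

Our final single point gives us a 27.3 kcal/mol barrier above the reactant at its lowest located minimum, in electronic energy at M06-2X/6-311+G(d,p)//B3LYP-D3(BJ)/def2-SVP in the gas phase. Next to that we note a -23.1 kcal/mol reaction energy between the reactant and the product, each at its lowest located minimum, in electronic energy at M06-2X/6-311+G(d,p)//B3LYP-D3(BJ)/def2-SVP in the gas phase. One shift is left to write down. Going from B3LYP-D3(BJ)/def2-SVP to M06-2X/6-311+G(d,p)//B3LYP-D3(BJ)/def2-SVP, in electronic energy in the gas phase, raises the barrier, counted from the reactant at its lowest located minimum, by 2.3 kcal/mol.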